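Which groups sit next to the metal? Look first at the step itself. `[Pd:2]<-1(<-[P:3](C2CCCCC2)(C2CCCCC2)C2CCCCC2)([Br:4])([c:1]2nc(cc(-c3[nH]c4c(cc(cc4)/C(N)=N\[H])c3)c2)Cl)<-[CH:5](=[CH2:6]1)C(OC)=O>>[Pd:2]<-1<-2([C@@H:5]([CH2:6][c:1]13nc(cc([cH]32)-c1[nH]c2c(cc(/C(N)=N\[H])cc2)c1)Cl)C(OC)=O)([Br:4])<-[P:3](C1CCCCC1)(C1CCCCC1)C1CCCCC1`. Arrows in the drawing mark ligand atoms that lend electrons to the metal, and arrows from neighbouring carbons stand for one side-on hold. At the start Pd2 bears tricyclohexylphosphine and bromide. Pd2 also holds C1 of a pyridine ring, whose nitrogen is bonded to C1, and the alkene C5-C6, with a methyl ester on C5. That ring also carries a chlorine atom and an indole, and the indole bears an amidine group. The step is the shift of an aryl carbon from palladium to a bound alkene. As drawn, C1-C6 forms, Pd2-C6 breaks and Pd2-C1 loosens. Behind both energies and geometries stands OrbMol v2, which is a neural network potential. On Pd2, C1 lies opposite Br4 at the start and C5 opposite P3 at the end, and no rearranged form was examined.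

The forecaster was given the structures, the type of step, the method and a remark on the start, and no number. The forecaster read a neutral square-planar centre, with C1 opposite the bromide and the alkene beside C1, and it held that the alkene had to turn toward the Pd2-C1 bond, at some cost to the barrier. It took the ester on C5 as polarising the alkene, which sent the aryl group to the unhindered C6 and left palladium on the carbon next to the ester, in a stabilised metal-carbon bond. Against this it set C1 itself, a pyridyl carbon beside nitrogen and further depleted by chlorine, which made a poor migrating nucleophile held strongly by palladium. The neutral metal and the donating bromide counted against the step as well, and it settled on a moderate barrier. It thought the bulk of the phosphine helped by pushing the aryl toward the alkene. The new carbon-carbon bond paid for the lost pi bond, but the product had an open site with only a weak side-on contact from the ring, and it looked for a moderate release of energy. It placed the saddle point early to central, with the Pd2-C1 bond only a little stretched, as the ring stayed attached through its pi face.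

Now for what the calculation found. The alkene starts in the plane of the other ligands, so no turn from an upright form is in the barrier. C1-C6 is 2.70 Å in the starting form, 1.96 Å at the top of the barrier and 1.51 Å in the final form. For C1-C6 in the transition state the forecast was 2.05 Å, 0.09 Å too long. Pd2-C1 moves from 2.00 Å in the starting form to 2.09 Å at the top of the barrier. On Pd2-C1 at the transition state the forecaster gave 2.08 Å, which is 0.01 Å too short. Pd2-C6 is 2.39 Å in the starting form, 2.26 Å at the top of the barrier and 2.69 Å in the final form. In the starting form C5-C6 is 1.35 Å, at the top of the barrier 1.42 Å, in the final form 1.52 Å. At the top of the barrier Pd2-C5 is 2.12 Å, in the final form 2.05 Å. Pd2-P3 goes from 2.30 Å through 2.35 Å at the top of the barrier to 2.40 Å. Pd2-Br4 comes to 2.48 Å at the top of the barrier, against 2.56 Å in the starting form and 2.46 Å in the final form. The ring that moved stays on Pd2 at the end, side-on through C1 and its neighbour.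

OrbMol v2 approximates ωB97M-V/def2-TZVPD; a small network taught at that level on like steps corrected the electronic energies. Now the energies. Gas-phase electronic energy is meant, measured from the starting minimum, unless said otherwise. The path has a barrier of 15.5 kcal/mol in electronic energy. The barrier is that of a single initial conformer. On the barrier in electronic energy the forecaster offered 17.0 kcal/mol, which is 1.5 kcal/mol too high. It also has an activation barrier of 22.6 kcal/mol in electronic energy for the way back. The second minimum sits 7.1 kcal/mol below the first in electronic energy. The guess for the end minus the start in electronic energy, -13.0 kcal/mol, was 5.9 kcal/mol too low. The calculation puts the step at 16.9 kcal/mol as the free energy of activation at 298 K and one atmosphere (low modes after Grimme). Thermal terms come from the uncorrected potential. In free energy at 298 K the end lies at -6.0 kcal/mol against the start. Only this one step of the cycle was computed.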